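I start at the reactant end, with every bond as drawn. The molecule is `CCO[C:1](=[O:9])[CH2:3][OH:5]`. I read it atom by atom. C1 is the ester carbon. It carries the ethoxy group and a double bond to O9. Next to it sits C3, a methylene carbon. C3 holds H3 and the hydroxyl oxygen O5. O5 holds H5.

Now the product, `CCO[C@@H:1]([OH:9])[CH:3]=[O:5]`. C1 now carries the former H3 and a hydroxyl group made of O9 and the former H5. C3 has a double bond to O5 and is an aldehyde carbon. So two hydrogens have moved, and both end up on the old ester carbonyl group.

I list the changes. C1-H3 forms. O9-H5 forms. C3-H3 breaks. O5-H5 breaks. C3-O5 rises to a double bond. C1-O9 drops to a single bond. I trace the reacting atoms round: C1, O9, H5, O5, C3, H3, and back to C1. That is a ring of six atoms.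

My questions are these. Do the two hydrogens travel at one pace, or does one of them go before the other? Where on the path does the transition state lie? How high is the climb?

I need conventions. On energies, barriers are counted from the minimum at the reactant end of the path; unless something else is named they are given in electronic energy, in the gas phase, at B3LYP-D3(BJ)/def2-SVP. On bonds, by bond order is meant the Wiberg bond order in the IAO basis, by charge the IAO charge.

I take the sequence of the hydrogens as my opening question. The calculation gives a clear statement: along the path C3-H3 lags behind O5-H5. For the two bonds to H5, along the path O5-H5 and O9-H5 change together. For the receiving side of each transfer, along the path C1-H3 lags behind O9-H5.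

Next I want the place of the top. The calculation finds that the transition state lies at 54% of the stretch of the path in which the bonds change. I commit to looking at the molecule right beside that place. There I check where H5 stands between its two oxygens and where H3 stands between its two carbons. According to the calculation, 51% into the stretch of the path in which the bonds change, the electronic energy at B3LYP-D3(BJ)/def2-SVP in the gas phase stands at 56.7 kcal/mol above the minimum at the reactant end of the path; C1-H3 is 1.57 Å long (bond order 0.30), O9-H5 is 1.03 Å long (0.67), C3-H3 is 1.37 Å long (0.49), O5-H5 is 1.69 Å long (0.18).

Now the height itself. The calculation gives a 56.8 kcal/mol barrier in electronic energy above the minimum at the reactant end of the path at B3LYP-D3(BJ)/def2-SVP in the gas phase. With the second method on the same geometry it gives a 59.5 kcal/mol barrier in electronic energy above the minimum at the reactant end of the path at ωB97M-V/def2-TZVP//B3LYP-D3(BJ)/def2-SVP in the gas phase.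

I move on toward the product end. What I look at now is H3 again, and its distances to C1 and C3. I also check whether H5 still has any tie to O5. In the calculation, 93% into the stretch of the path in which the bonds change, the electronic energy at B3LYP-D3(BJ)/def2-SVP in the gas phase stands at 34.3 kcal/mol above the minimum at the reactant end of the path; C1-H3 is 1.16 Å long (bond order 0.80), O9-H5 is 0.98 Å long (0.78), C3-H3 is 1.82 Å long (0.06), O5-H5 is 1.86 Å long (0.07).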